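How far along its path does the saddle point of this step lie, and where does that stand among the steps of its class?

Let us begin at the reactant end of the path, before any bond has started to change. As drawn, the step runs `C[SiH:2](C)[C@H:8]1[CH:7]=[CH:1][CH:4]=[C:5]1c1cc(F)cc(F)c1>>C[SiH:2](C)[C@@H:7]1[CH:8]=[C:5](c2cc(F)cc(F)c2)[CH:4]=[CH:1]1`. As drawn, from left to right, this step is a [1,5]-sigmatropic shift of a silyl group around a cyclopentadiene ring.

Take the reactant on the left atom by atom. Its ring has five carbons: C8, C7, C1, C4 and C5. C8 is the one saturated ring atom. It carries a hydrogen and the silyl group, and its ring neighbours are C7 and C5. The silicon, Si2, bears two methyl groups and one hydrogen of its own. Around the rest of the ring the drawing shows two double bonds, C7-C1 and C4-C5, joined through the single bond C1-C4. C5 carries the aryl group, a phenyl ring with fluorine on both of its meta positions, and this places the aryl group on a ring atom directly next to the silyl-bearing carbon. C7, the other neighbour of C8, carries a hydrogen, as do C1 and C4.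

Now the product on the right, an isomer of the reactant. Si2 stands on C7, which is now the saturated ring atom, with a hydrogen of its own and with C8 and C1 as ring neighbours. C8 keeps its hydrogen, and C5 keeps the aryl group. The aryl-bearing carbon and the silyl-bearing carbon now have C8 between them.

Which bonds change? One bond forms, Si2-C7, and one breaks, Si2-C8, so the silyl group passes from one ring carbon to the neighbouring ring carbon. The ring bonds change their order in the same step: C8-C5 rises to a double bond, C1-C4 rises to a double bond, C7-C1 drops to a single bond, and C4-C5 drops to a single bond. The ring keeps all five of its carbons throughout. From the saddle point the path was followed down to both of these structures.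

A bond's progress is the share made of its change in Wiberg bond order from end to end of the path; the energies, electronic, in the gas phase, at B3LYP-D3(BJ)/def2-SVP, count from the minimum at the reactant end of the path. 14.7 kcal/mol up to the saddle point, +1.9 kcal/mol from end to end of the path. The saddle point in numbers: Si2-C7 2.18 Å (bond order 0.39) and Si2-C8 2.19 Å (bond order 0.39). On the mean the two forming and breaking bonds have come 50% of their way at the saddle point; the 152 steps of its class computed alike show a median of 51%, eight of ten between 49% and 54%: this step lies at the lower edge of that span, within a point of its end. These steps split at their median reaction energy, +1.4 kcal/mol: the half with the lower reaction energies has its saddle points at a median of 50%, the other half at 52%: in this class the bonds have come less far at the saddle points of the steps with the lower reaction energies; this step is of the half with the higher reaction energies. Beside two other classes computed alike, from the most downhill on, each with its median reaction energy and the median of how far the bonds have come at its saddle points: a Diels-Alder reaction, 3,848 steps: -34.9 kcal/mol, 35%; a [2+2] cycloaddition of a ketene with an alkene to a cyclobutanone, 53 steps: -28.4 kcal/mol, 41%; this step's class, 152 steps: +1.4 kcal/mol, 51%. Eight of ten or more of the steps of this step's class keep within 3 points of its median; allow for as much on a next step of the class; less far the lower that next step's reaction energy.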